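`O=C1CC[N+:4](=[CH2:2])[N-:3]1.C[CH:5]=[CH2:7]>>C[C@@H:5]1[N:3]2C(=O)CC[N:4]2[CH2:2][CH2:7]1`

`O=C1CC[N+:4](=[CH2:2])[N-:3]1.CC(=O)N[CH:5]=[CH2:7]>>CC(=O)N[C@H:5]1[N:3]2C(=O)CC[N:4]2[CH2:2][CH2:7]1`

The two reactions shown share their class: either one, taken from left to right as drawn, is a 1,3-dipolar cycloaddition of an azomethine imine to an alkene.

Where the methyl member has a methyl group on C5, the acetamido member has an acetamido group, attached to C5 through its nitrogen. On the left-hand side of each reaction stand two separate molecules. One is a five-membered ring in which N3 and N4 are bonded to each other, with a carbonyl group on the ring carbon next to N3 and a methylene end, C2, double-bonded to N4. N4 bears a plus charge and N3 a minus charge. The other molecule is the alkene, with C5 double-bonded to the terminal carbon C7. On the right-hand side stands one molecule: two five-membered rings fused along the bond between the two nitrogens. The new ring runs N3, C5, C7, C2, N4. Two bonds form: C2-C7 and N3-C5. C2-N4 drops to a single bond, and C7-C5 drops to a single bond. The formal charges on N3 and N4 are gone. The changed group sits directly on C5, an atom whose bonds change: on the left-hand side on a carbon of the double bond, on the right-hand side on the ring carbon bonded to N3.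

A difference of 1.0 kcal/mol or less is too close to call; above that, the lower reaction energy is the more negative or less positive one; for both members the reaction energy is taken between the separate, relaxed molecules of the two sides, right-hand side less left-hand side; the four numbers rest on the structures optimised in the gas phase; the reaction energies compared are electronic ones, from the single level B3LYP-D3(BJ)/def2-SVP.

In the gas phase the methyl member shows a reaction energy of -44.6 kcal/mol, the acetamido member one of -40.3 kcal/mol: the methyl member is lower in reaction energy by 4.3 kcal/mol.

Taken in a conductor-like polarizable continuum model of toluene, the reaction energy is -41.2 kcal/mol in the methyl member's case and -35.0 kcal/mol in the acetamido member's: a difference of 6.2 kcal/mol, and the methyl member lies lower.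

Run the acetamido member's reaction forwards and the methyl member's backwards, on paper: the energy of that exchange is the acetamido member's reaction energy less the methyl member's.

The step from the gas phase to the conductor-like model of toluene changes the reaction energy of the methyl member by +3.4 kcal/mol and that of the acetamido member by +5.3 kcal/mol; that takes the difference from +4.3 kcal/mol to +6.2 kcal/mol: a change of 1.9 kcal/mol.

For 288 counted pairs from 303 reactions of the class, the median sizes are 2.9 kcal/mol for the shift of a reaction energy and 0.4 kcal/mol for the change of a difference; in eight pairs out of ten the change stays at 0.8 kcal/mol or less; 200 pairs can be ranked in the gas phase, and in the conductor-like model of toluene the ranking is unchanged in 184, reversed in none and lost, as too close, in 16; this pair is one of the pairs counted for the class.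

In the case of one more pair from this class, carry the difference in the gas phase over unchanged; eight times out of ten the difference in the conductor-like model of toluene lies within 0.8 kcal/mol of that; the lower member stays the lower in 184 of 200 pairs that can be ranked; for a single reaction energy the median shift is 2.9 kcal/mol: at least twice a difference's 0.4 kcal/mol; the 0.8 kcal/mol reflects how the differences scatter, not how accurate the continuum model is.

For this pair the rule is off by 1.9 kcal/mol, a miss outside the 0.8 kcal/mol that covers eight pairs in ten; the methyl member stays the lower member, in the gas phase and in the conductor-like model of toluene.

How often such an estimate holds was counted on some computed cases of the class; for further cases it may hold less often.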